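Look at the two structures the way the forecaster did. The forecaster thought at once of a substitution in which an oxygen of the carboxylate would come in opposite the bromine. Let me name the players before we go on: partner A is `C[C:6](=O)[O-:2]`, which bears O2 and C6, and partner B is `CC[CH:3]([Br:8])CC`, which bears C3 and Br8. As drawn, O2-C3 forms and C3-Br8 breaks, and C3 carries two ethyl groups and one hydrogen.

What did the forecaster make of the barrier? The forecaster reasoned that the two alkyl chains flanking C3 would make the approach of the oxygen harder than at a primary carbon. It reasoned that a carboxylate oxygen, with its charge spread over two oxygens, would be a weak nucleophile. The forecaster judged bromide to be a good leaving group that could carry the developing negative charge, and it thought that this would keep the climb within bounds. The forecaster assumed that the polar medium would stabilise the concentrated charge of the starting complex over the diffuse charge of the saddle point, so the climb from the complex should be raised by that.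

And the geometry? The forecaster pictured both partial bonds stretched beyond their normal values at the saddle point. It reasoned that the carbon-bromine bond would be stretched from its length in the alkyl bromide, and that the new carbon-oxygen bond would still be longer than in the ester. The forecaster argued that the oxygen is the weaker nucleophile set against the quality of the leaving group, so the transition state should be late.

Now you can turn to the calculation, geometry before anything else. Where does the incoming oxygen stand at the saddle point? The optimised structure has an O2-C3 distance of 2.36 Å at the transition state, and the ester ends with an O2-C3 distance of 1.46 Å at the product end of the path. On this distance, the blind forecast of 2.02 Å for O2-C3 at the transition state is 0.34 Å shorter than the calculated value. Turn next to the leaving group. The bromide starts from a C3-Br8 distance of 2.03 Å at the reactant end of the path, and the saddle point shows a C3-Br8 distance of 2.60 Å at the transition state. The forecast of 2.52 Å for C3-Br8 is 0.08 Å shorter than the calculated value and counts as a hit.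

How high is the climb? A word on conventions comes ahead of it: what follows is electronic energy at ωB97M-V/def2-TZVP on geometries from B3LYP-D3(BJ)/ma-def2-SVP (with p functions on hydrogen) in a conductor-like polarizable continuum model of acetonitrile wherever nothing else is named, with each barrier counted from the complex of the two partners; the geometries were optimised in that medium too. The calculation finds a barrier in electronic energy above the complex of the two partners at ωB97M-V/def2-TZVP//B3LYP-D3(BJ)/ma-def2-SVP (with p functions on hydrogen) in a conductor-like polarizable continuum model of acetonitrile that comes to 15.1 kcal/mol. For the height of this climb, the blind forecast of 24.0 kcal/mol for the barrier in electronic energy above the complex of the two partners at ωB97M-V/def2-TZVP//B3LYP-D3(BJ)/ma-def2-SVP (with p functions on hydrogen) in a conductor-like polarizable continuum model of acetonitrile lies 8.9 kcal/mol over the calculated value. Across the whole step you get a reaction energy of -24.6 kcal/mol in electronic energy between the minima at the two ends of the path at ωB97M-V/def2-TZVP//B3LYP-D3(BJ)/ma-def2-SVP (with p functions on hydrogen) in a conductor-like polarizable continuum model of acetonitrile.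

How far have the two bonds come at the top? You need one more convention here: the bond orders are of Wiberg's kind, in the IAO basis and the charges are IAO charges, at B3LYP-D3(BJ)/ma-def2-SVP (with p functions on hydrogen). The saddle point has an O2-C3 bond order of 0.18 at the transition state and a C3-Br8 bond order of 0.41. In terms of progress, O2-C3 has made 20% of its change in bond order, while C3-Br8 has made 54% of its change in bond order. Where has the charge gone? The bromine begins as Br8 with a charge of -0.20 e at the reactant end of the path and reaches the top as Br8 with a charge of -0.68 e at the transition state. Between the molecules, partner A has given up 0.18 e of charge at the transition state. Put the two bonds on one scale: on average the two forming and breaking bonds stand at 37% of their change in bond order at the transition state. As to where the saddle point lies on the path, the blind forecast that the transition state would be late does not hold: this is an early transition state.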